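Let us begin with what the forecaster had in front of it. The forecaster could see the structures, the bonds that change, the level and the medium, and it could see no number from the calculation. We put the reaction on the board: `CC(C)/[CH:8]=[N+:4](/C)[CH2-:3].Br[C:9]#[CH:5]>>CC(C)[C@@H:8]1[N:4](C)[CH2:3][CH:5]=[C:9]1Br`.

As drawn, from left to right, this step is a 1,3-dipolar cycloaddition of an azomethine ylide to an alkyne.

Partner A is `[CH2-:3]/[N+:4](C)=[CH:8]\C(C)C`, which bears C3, N4 and C8, and partner B is `[CH:5]#[C:9]Br`, which bears C5 and C9.

Reading the drawing, C3 carries the formal negative charge, N4 carries the formal positive charge, C8 bears the isopropyl group and C9 bears the bromine. Two bonds form, C8-C9 and C3-C5, and with N4 they close a five-membered ring. C8-N4 drops to a single bond, and the triple bond C9-C5 ends as the ring double bond.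

The forecaster pictured partner A as a high-energy, strongly nucleophilic dipole with no stabilizing acceptor group. It judged partner B a mild acceptor. The forecaster reasoned that the electronic cost of such a pairing should be small and that the free-energy barrier should come mainly from bringing two molecules together. The forecaster expected C3-C5 to be the more developed bond because C3 would be the open, most carbanionic end and C5 the alkyne carbon free of bromine. C8-C9 should trail it, with the isopropyl group on C8 and the bromine on C9 in the way of the approach. The forecaster concluded that the transition state should be early, with both forming bonds still long.

Now we turn to the climb. Energies are given in free energy (low modes after Grimme, 1 atm) at ωB97M-V/def2-TZVP//B3LYP-D3(BJ)/def2-SVP in the gas phase and a barrier is counted from the separated molecules, unless something else is named. The calculation arrives at a barrier that comes to 11.8 kcal/mol in free energy (low modes after Grimme, 1 atm) above the separated molecules at ωB97M-V/def2-TZVP//B3LYP-D3(BJ)/def2-SVP in the gas phase. The blind forecast of 17.0 kcal/mol for the barrier in free energy (low modes after Grimme, 1 atm) above the separated molecules at ωB97M-V/def2-TZVP//B3LYP-D3(BJ)/def2-SVP in the gas phase proved 5.2 kcal/mol too high. For the full passage to the ring we have a reaction energy that comes to -76.0 kcal/mol in free energy (low modes after Grimme, 1 atm) between the separate, relaxed molecules of the two sides at ωB97M-V/def2-TZVP//B3LYP-D3(BJ)/def2-SVP in the gas phase.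

What goes into the climb at the saddle point? Bending each partner into its transition-state shape costs energy, and here the electronic distortion energy of partner B at B3LYP-D3(BJ)/def2-SVP in the gas phase, 6.3 kcal/mol, is larger than that of partner A, 3.0 kcal/mol. Set against that stands an electronic interaction energy of -13.2 kcal/mol between the two distorted partners at the transition state at B3LYP-D3(BJ)/def2-SVP in the gas phase.

Next we write up the frontier orbitals. The occupied side has the HOMO of partner A at -4.1 eV at B3LYP-D3(BJ)/def2-SVP and the HOMO of partner B at -7.4 eV at B3LYP-D3(BJ)/def2-SVP. The empty side has the LUMO of partner A at 0.1 eV at B3LYP-D3(BJ)/def2-SVP and the LUMO of partner B at 0.0 eV at B3LYP-D3(BJ)/def2-SVP. Crossing between the partners, the gap from the HOMO of partner B to the LUMO of partner A at B3LYP-D3(BJ)/def2-SVP, 7.5 eV, is larger than the gap from the HOMO of partner A to the LUMO of partner B at B3LYP-D3(BJ)/def2-SVP, 4.1 eV.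

Now the two forming bonds. The optimised structure has a C8-C9 distance of 2.61 Å at the transition state. The forecast of 2.50 Å for C8-C9 proved 0.11 Å too short, which counts as a hit. Turning to the other forming bond, the calculation has a C3-C5 distance of 2.68 Å. The forecast of 2.25 Å for C3-C5 proved 0.43 Å too short. Side by side, C8-C9 at the transition state, 2.61 Å, is shorter than C3-C5, 2.68 Å. By these lengths, the forecast that C3-C5 would be the more developed bond does not hold. In the finished ring we read a C8-C9 distance of 1.52 Å at the product end of the path and a C3-C5 distance of 1.51 Å.

Lengths alone leave us wanting a second scale. The bond orders are of Wiberg's kind, in the IAO basis and the charges are IAO charges, at B3LYP-D3(BJ)/def2-SVP. On the electrons, partner A has given up 0.16 e of charge at the transition state, and partner B has taken up 0.16 e of charge at the transition state. For the forming bonds we read a C8-C9 bond order of 0.15 at the transition state and a C3-C5 bond order of 0.16. The bonds already present in the partners stand at a C8-N4 bond order of 1.36, a C3-N4 bond order of 1.34 and a C9-C5 bond order of 2.68. C8-C9 has made 14% of its change in bond order, and C3-C5 has made 14% of its change in bond order. At the transition state, C8-C9 and C3-C5 are about equally far along. The path runs in two stages through a single transition state, with no minimum between them.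

Where on the path does all of this place the saddle point? The blind forecast that the transition state would be early holds: the transition state is early.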